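`C[C:8]#[C:4][CH2:2][B:3]1OCCO1.C1CC1[CH:1]=[O:5]`

The bonds of this step change in a ring of six atoms, C1, O5, B3, C2, C4 and C8, in the reaction `C[C:8]#[C:4][CH2:2][B:3]1OCCO1.C1CC1[CH:1]=[O:5]>>C[C:8](=[C:4]=[CH2:2])[C@H:1](C1CC1)[O:5][B:3]1OCCO1`. The step drawn here, read from left to right, is a propargylboration of an aldehyde, in which the far end of the triple bond takes the carbonyl carbon over a ring of six. Partner A is `C[C:8]#[C:4][CH2:2][B:3]1OCCO1`, which bears C2, B3, C4 and C8, and partner B is `[O:5]=[CH:1]C1CC1`, which bears C1 and O5. On the drawn structures, C8 bears a methyl group, C1 bears a cyclopropyl group and a hydrogen, and B3 stands in a ring with two oxygen atoms. Two bonds form, C8-C1 and B3-O5, and C2-B3 breaks. Around the ring, C4-C2 rises to a double bond, C8-C4 drops to a double bond, and O5-C1 drops to a single bond. In what comes next, by bond order is meant the Wiberg bond order in the IAO basis, by charge the IAO charge, at B3LYP-D3(BJ)/def2-SVP. Do these changes run in one stage, which bond moves first, and how far has each come at the saddle point?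

The saddle point has a single imaginary frequency of 338i cm-1. Its geometry has 2.11 Å for C8-C1 and 1.50 Å for B3-O5 and 1.77 Å for C2-B3 at the transition state. On the first question, the path runs in one stage. On the sequence, along the path B3-O5 changes before C8-C1, and along the path B3-O5 changes before C2-B3. In bond order, B3-O5 has covered 67% of the way to its product bond order at the transition state. For the other two bonds, C8-C1 has covered 37% of the way to its product bond order, and C2-B3 has covered 35% of the way to its product bond order. Where does this place the saddle point between the two ends? On average the three forming and breaking bonds stand at 47% of their change in bond order, and the saddle point is central.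

Which partner gives electrons? For the frontier orbitals, the gap from the HOMO of partner A to the LUMO of partner B at B3LYP-D3(BJ)/def2-SVP, 5.6 eV, is smaller than the gap from the HOMO of partner B to the LUMO of partner A at B3LYP-D3(BJ)/def2-SVP, 8.1 eV. For the charge itself, partner B has given up 0.08 e of charge at the transition state, and partner A has taken up 0.08 e of charge at the transition state.

How high is the climb, and where does the step end? Unless something else is named, barriers are counted from the separated molecules and given in free energy (harmonic, 1 M), in the gas phase, at PBE0-D3(BJ)/def2-SVP//B3LYP-D3(BJ)/def2-SVP. The calculation gives a barrier of 14.5 kcal/mol at PBE0-D3(BJ)/def2-SVP//B3LYP-D3(BJ)/def2-SVP in the gas phase, in free energy (harmonic, 1 M), above the separated molecules. The step ends at a reaction energy of -25.4 kcal/mol at PBE0-D3(BJ)/def2-SVP//B3LYP-D3(BJ)/def2-SVP in the gas phase, in free energy (harmonic, 1 M), between the separate, relaxed molecules of the two sides. For steps of this kind the more reliable ωB97M-V/def2-TZVP puts the barrier about 8 kcal/mol higher than PBE0-D3(BJ)/def2-SVP does.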